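`Fc1ccc([C:7]#[N+:8][N-:2][C:9]2=[C:3]([CH3:10])CCC2)cc1`

The bond to make is H10-C7 and the bond to break is H10-C10, in `Fc1ccc([C:7]#[N+:8][N-:2][C:9]2=[C:3]([CH3:10])CCC2)cc1>>Fc1ccc(/[CH:7]=[N:8]/[N:2]=[C:9]2/CCC[C:3]2=[CH2:10])cc1`. As drawn, from left to right, this step is a [1,6] shift of hydrogen from a methyl group, cis to the dipole on the far carbon of the vinyl group, to the nitrile carbon of an N-vinyl nitrile imine, giving an azine. This shift is one of two rival steps of this nitrile imine, and this calculation does not show it to beat the other, ring closure to a 4H-pyrazole. The left-hand molecule carries its dipole on three atoms: a triple bond joins C7 and N8, N8 has a formal positive charge, and N2 has a formal negative charge. C7 holds an aryl ring with fluorine in the para position, and this carbon has no hydrogen on the left. N2 is bonded to C9, one end of the C3-C9 double bond in a cyclopentene ring. C3, the other end of that double bond, holds the methyl group, whose carbon is C10 and whose three hydrogens include H10. The two carbons that exchange H10 are the ends of a six-atom chain: C10, C3, C9, N2, N8, C7. The right-hand molecule is the azine, and it is drawn with no formal charges. C7 now carries the former H10, and C7-N8 is drawn as a double bond in place of the triple bond. C9-N2 rises to a double bond, which gives the azine its second double bond to nitrogen. C3-C9 drops to a single bond, and C10-C3 rises to a double bond. C10 is now a methylene end with two hydrogens, attached to the ring by that new double bond. The two reaction energies told here are taken between the reactant and the product, each at its lowest located minimum, as the product side's energy less the reactant side's; energies, geometries and harmonic frequencies alike come from B3LYP-D3(BJ)/def2-SVP, gas phase; throughout this class one molecule becomes another. This step has an electronic reaction energy of -21.9 kcal/mol; with zero-point energy it stands at -21.0 kcal/mol: a correction of +0.9 kcal/mol. Every vibration keeps some energy even at absolute zero, its zero-point energy, and the correction is the change of that energy; the number of molecules stays the same, so no free motion is traded for vibration: the correction comes from vibrations that have grown stiffer or softer. Over all 17,607 computed steps in which one molecule becomes another, whatever their class, none larger than 26 non-hydrogen atoms, the corrections centre on a median of 0.0 kcal/mol, with four in five between -0.9 kcal/mol and +1.9 kcal/mol; a step of an unknown class can go by the rule by the count of molecules: its electronic reaction energy alone, with a margin of 1.9 kcal/mol. Narrowed to this class (99 counted steps) the median correction is +0.7 kcal/mol and four in five fall between +0.3 kcal/mol and +1.0 kcal/mol; this step's own correction lies inside that range. To estimate the reaction energy with zero-point energy of a further step of this class, add 0.7 kcal/mol to its electronic reaction energy and allow a margin of 0.4 kcal/mol, and at least four in five of the counted corrections lie that near the median; both margins are on the correction between the two kinds of energy, neither on the level's own error; 0.4 kcal/mol on a median correction of 0.7 kcal/mol: more than half: what the class adds for a further step is the direction of the correction more than a number. Worked on this step, the rule by the count of molecules keeps -21.9 kcal/mol; the calculation has -21.0 kcal/mol; the two lie 0.9 kcal/mol apart, inside the count's margin of 1.9 kcal/mol. The class's rule yields -21.9 kcal/mol plus 0.7 kcal/mol, that is -21.2 kcal/mol, and leaves 0.2 kcal/mol to the computed -21.0 kcal/mol: inside the class's margin of 0.4 kcal/mol; here the class's rule comes nearer. With the geometries unchanged, a better level, ωB97M-V/def2-TZVP, gives this step an electronic reaction energy of -29.2 kcal/mol.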